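What sits at the reacting atoms? The drawing answers that: `C(c1cc(-c2c3cc(c[n:2]c3oc2)-c2cn(nc2)C)ccc1)#N.[Br:5][CH2:7]C=C>>c1(-c2c3c(oc2)[n+:2]([CH2:7]C=C)cc(c3)-c2cnn(c2)C)cc(C#N)ccc1.[Br-:5]`. In the allyl bromide, C7 is a methylene carbon carrying Br5 and a vinyl group. In the substrate, N2 is a ring nitrogen of a fused two-ring system. One neighbour of N2 is the ring-fusion carbon that bears the ring oxygen, and the other is a ring carbon with one hydrogen. A methylpyrazole and a cyanophenyl group sit on the same two-ring system, neither of them on a neighbour of N2.

Which bonds change? N2-C7 forms and C7-Br5 breaks. The left side of the drawing is neutral, while the right side carries a positively charged ring nitrogen and a bromide anion. What happens here is a halide displacement at carbon by a pyridine-type nitrogen.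

What would one expect from these structures? The forecaster reasoned that a neutral pair would become an ion pair with nothing around it to stabilise the charges. It expected the vinyl group to help at C7 by overlap of its π system. The forecaster judged N2 a moderately good nucleophile. It reasoned that bringing two molecules together should add a free-energy cost to the electronic barrier. The forecaster reasoned that bromide would have to be substantially departed at the transition state. It expected the forming bond to be fairly short there.

How far apart are the atoms at the saddle point? The allyl bromide has C7-Br5 measuring 1.96 Å at the path's reactant end. The computed saddle point shows N2-C7 of length 1.88 Å and C7-Br5 at 2.60 Å at the transition state. The guess of 2.03 Å for N2-C7 proved 0.15 Å too long. On the breaking bond, the guess of 2.48 Å for C7-Br5 proved 0.12 Å too short. The cation has N2-C7 measuring 1.47 Å at the product end of the path.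

What do these two bonds retain in electronic terms? Wiberg bond orders and charges stem from GFN2-xTB. The calculation assigns N2-C7 with a bond order of 0.43 at the saddle and C7-Br5 with a bond order of 0.38.

Which partner gives up electrons? The substrate has given up charge at the saddle point, and the allyl bromide has taken up charge at the transition state.

How large is the barrier, then? A neural network potential named OrbMol v2 supplied the energies and geometries. Gas-phase free energy (1 atm, 298 K, Grimme's treatment of low modes) is meant, measured from the separate molecules, unless said otherwise. For this step the computation yields a barrier of 44.3 kcal/mol. The blind forecast of 31.0 kcal/mol for the barrier turned out 13.3 kcal/mol too low. The barrier is that of a single starting conformer. The potential approximates ωB97M-V with def2-TZVPD.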